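`C/[N+:1]([CH2-:8])=[CH:4]/[C:6](C)=O.N#CC[CH:7]=[CH2:9]`

Bonds to make, C4-C7 and C8-C9, in this reaction: `C/[N+:1]([CH2-:8])=[CH:4]/[C:6](C)=O.N#CC[CH:7]=[CH2:9]>>C[N:1]1[CH2:8][CH2:9][C@@H:7](CC#N)[C@@H:4]1[C:6](C)=O`. As drawn, from left to right, this step is a 1,3-dipolar cycloaddition of an azomethine ylide to an alkene. On the left sits the ylide. N1 carries a positive charge and a methyl group, C8 is a methylene end with the negative charge, and C4 is double-bonded to N1. C4 also bears one hydrogen and the carbonyl carbon C6, which has a methyl group and the oxygen. The other molecule is the alkene, a neutral nitrile. C9 is its terminal methylene end, double-bonded to C7, and C7 bears one hydrogen and the cyanomethyl group. On the right is one neutral molecule, the product. Its ring has five members, one of them nitrogen. Going round from the nitrogen: N1, C8, C9, C7, C4, and back to N1. C4-C7 joins the carbon with the carbonyl group to the carbon with the cyanomethyl group. C8-C9 joins the two methylene ends. Nothing is drawn as broken off: C7-C9 drops to a single bond, and the double bond at N1 is a single bond on the right as well. Neither N1 nor C8 carries a formal charge in the product. C4 and C7 are drawn as stereocentres there, each with one hydrogen. The geometries come from B3LYP-D3(BJ)/def2-SVP and stay the same at both levels; electronic energies in the gas phase are used throughout; each reaction energy is taken between the separate, relaxed molecules of the two sides. From B3LYP-D3(BJ)/def2-SVP to B3LYP-D3(BJ)/def2-TZVP this step's reaction energy goes from -53.4 kcal/mol to -46.5 kcal/mol: a shift of +6.9 kcal/mol. In this class, with 449 steps counted, the shift has its median at +6.7 kcal/mol; +5.9 kcal/mol to +8.0 kcal/mol holds eight of ten; among those counted, this step lies inside that span. With a further step of this class in hand, add 6.7 kcal/mol to its reaction energy at B3LYP-D3(BJ)/def2-SVP to estimate the one at B3LYP-D3(BJ)/def2-TZVP, with a margin of 1.3 kcal/mol (how far the span above reaches from its median); the margin is on the shift between the two levels alone, not on how accurate either level is. Applied to this step, the rule turns -53.4 kcal/mol into -46.7 kcal/mol (plus 6.7 kcal/mol), against -46.5 kcal/mol at B3LYP-D3(BJ)/def2-TZVP, a gap of 0.2 kcal/mol, inside the margin. On the same geometries the more reliable ωB97M-V/def2-TZVP gives this step a reaction energy of -59.2 kcal/mol.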